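`N#C[C@@H:7]1[C:5](=O)[CH:8]=[C:2]1Oc1ccccc1`

The bonds to make and break among C2, C5, C7 and C8 can all be read from the drawing: `N#C[C@@H:7]1[C:5](=O)[CH:8]=[C:2]1Oc1ccccc1>>N#C/[CH:7]=[C:2](/Oc1ccccc1)[CH:8]=[C:5]=O`. As drawn, from left to right, this step is an electrocyclic ring opening of a cyclobutenone to a vinylketene.

On the left stands a four-membered ring of carbons, in the order C2, C7, C5, C8, with a carbonyl group at C5 and a ring double bond between C2 and C8. C7 is the one stereocentre as drawn: it carries the cyano group and one hydrogen, and it is joined to C5 and C2. C2 carries the phenoxy group through its oxygen, and C8 carries one hydrogen. On the right stands an open chain, with C7, C2, C8 and C5 in a row and the oxygen on C5 at its end. The one bond to break is C5-C7, and that opens the ring. No new pair of atoms is joined: C2-C7 rises to a double bond, C5-C8 rises to a double bond, and C8-C2 drops to a single bond. C5 now carries two double bonds, one to C8 and one to its oxygen. C7 is now a doubly bonded carbon and no longer a stereocentre. Across the C2-C7 double bond, the cyano group and the phenoxy group stand on opposite sides as drawn.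

All energies are electronic energies in the gas phase; one set of geometries, optimised at B3LYP-D3(BJ)/def2-SVP, serves both levels; a reaction energy is the difference between the minima at the two ends of the path. For this step the calculation gives a reaction energy of -6.2 kcal/mol at B3LYP-D3(BJ)/def2-SVP and of -2.5 kcal/mol at ωB97M-V/def2-TZVP, a shift of +3.7 kcal/mol. In this class, with 127 steps counted, the median shift is +3.3 kcal/mol, with eight of ten between +1.9 kcal/mol and +5.0 kcal/mol; among those counted, this step lies inside that span. With a further step of this class in hand, the class's rule gives its reaction energy at ωB97M-V/def2-TZVP as the one at B3LYP-D3(BJ)/def2-SVP plus 3.3 kcal/mol, with a margin of 1.7 kcal/mol, that span's farthest reach from its median; such a margin covers the move from one level to the other and says nothing of the error left at the second. This step by the rule: -6.2 kcal/mol plus 3.3 kcal/mol comes to -2.9 kcal/mol; at ωB97M-V/def2-TZVP the calculation gives -2.5 kcal/mol; 0.4 kcal/mol apart, inside the margin.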